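Start at the reactant end of the path, before any bond has started to change. The molecule there is `CC(=O)N(C)[C:7]1=[CH:9][C@@H:3]([SiH3:2])[CH:1]=[CH:8]1`, and the other end of the path is `CC(=O)N(C)[C:7]1=[CH:8][C@H:1]([SiH3:2])[CH:3]=[CH:9]1`. As drawn, from left to right, this step is a [1,5]-sigmatropic shift of a silyl group around a cyclopentadiene ring.

Note to self: walk the reactant ring by its labels. It has five carbons, in the order C7, C9, C3, C1, C8, and then back to C7. Two double bonds are drawn in it, C7-C9 and C1-C8, and C8-C7 joins them directly as a single bond. C3 is the one saturated ring carbon. It carries one hydrogen and the silyl group, whose silicon is Si2, with three hydrogens of its own. Its two ring neighbours are C9 and C1, each a double-bond carbon with one hydrogen. C8 also has one hydrogen. C7 has none: its substituent is an amide nitrogen, and that nitrogen also bears a methyl group and an acetyl group. One ring atom stands between C7 and each of the two carbons that silicon moves between: C9 on the way to C3, C8 on the way to C1.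

Now the changes. Si2-C3 breaks and Si2-C1 forms, so the silyl group moves from C3 to its ring neighbour C1, and silicon holds one bond to the ring at each end of the path. The double bonds shift with it. C3-C9 rises to a double bond, and C8-C7 rises to a double bond. C1-C8 drops to a single bond, and C7-C9 drops to a single bond. All six changes belong to this one step.

Read the product the same way. C1 is now the saturated ring carbon, with its hydrogen and the silyl group. C3 is a double-bond carbon with one hydrogen, joined to C9 by that double bond. C7 keeps the amide nitrogen, and its double bond now goes to C8. Leave the labels off, and the two structures have the same connections; the one difference as drawn is the stereo mark at the carbon that bears silicon.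

Counted from the minimum at the reactant end of the path, the energies are electronic, at B3LYP-D3(BJ)/def2-SVP in the gas phase; how far a bond has come is measured by the share made of its change in Wiberg bond order from end to end of the path. 14.7 kcal/mol is the barrier, 0.0 kcal/mol the reaction energy. The saddle point in numbers: Si2-C1 2.16 Å (bond order 0.43) and Si2-C3 2.16 Å (bond order 0.43). The 152 steps of its class, computed alike, have a median of 51% for how far the two forming and breaking bonds have come at the saddle point, and eight of ten lie between 49% and 54%; here it is 50% on the mean: this step lies at the lower edge of that span. Up to a reaction energy of +1.4 kcal/mol, their median, these steps make up the half with the lower reaction energies, with saddle points at a median of 50%; the other half at 52%: in this class the bonds have come less far at the saddle points of the steps with the lower reaction energies; this step is of the half with the lower reaction energies. Three classes computed alike, in the order of their median reaction energies, each with that median and with the median of how far the bonds have come at its saddle points: 205 steps of the kind a 1,3-dipolar cycloaddition of a nitrile sulfide to an alkyne: -75.4 kcal/mol, 18%; 36 steps of the kind a transfer of two hydrogens from an amine borane to an imine: -19.1 kcal/mol, 38%; this step's own class, 152 steps: +1.4 kcal/mol, 51%.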